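Which groups sit on or next to the reacting atoms of `COC(=O)C[C:5]#[N+:8][S-:4].NC(=O)[CH:9]=[CH2:2]>>COC(=O)C[C:5]1=[N:8][S:4][CH2:2][C@H:9]1C(N)=O`? The left partner holds a chain of three reacting atoms, C5, N8 and S4, joined in that order: a triple bond between C5 and N8, a single bond between N8 and S4. S4 is the terminal atom, is bonded to N8 alone and carries the formal negative charge. N8 carries the formal positive charge and has no substituent. C5 bears a methylene group, and that methylene carries the methyl ester, so the ester group stands one atom away from C5. The right partner is an alkene with the carbons C9 and C2. C9 bears one hydrogen and a primary amide group, attached through the amide carbon. C2 is a methylene end and carries two hydrogens.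

The step drawn here, read from left to right, is a 1,3-dipolar cycloaddition of a nitrile sulfide to an alkene.

Which atoms are joined? As drawn, two bonds form, C5-C9 and S4-C2. Each end of the three-atom chain takes one alkene carbon: C5 bonds to the carbon with the amide group, and S4 bonds to the methylene end.

What becomes of the multiple bonds? C9-C2 drops to a single bond. C5-N8, a triple bond on the left of the arrow, stands as a double bond on the right. No bond breaks as drawn. The formal charges on N8 and S4 are gone, and the product is drawn neutral throughout.

What does the product look like? The structure `COC(=O)C[C:5]1=[N:8][S:4][CH2:2][C@H:9]1C(N)=O` holds a five-membered ring. Going round it from C5, one meets N8, S4, C2 and C9, and C9 is bonded back to C5. S4 therefore stands between N8 and C2, and the one double bond of the ring is C5-N8. C5 still bears the methylene with the methyl ester. C9 still bears the amide group and one hydrogen, and it is drawn as a stereocentre with one defined configuration. The amide group and the ester-bearing chain thus sit on neighbouring ring atoms.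

What shape does the transition state have? In it, the carbonyl group of the amide is turned s-trans to the reacting double bond C9-C2.

A bond's progress is the share made of its change in Wiberg bond order from end to end of the path; the energies, electronic, in the gas phase, at B3LYP-D3(BJ)/def2-SVP, count from the complex of the two partners. 9.5 kcal/mol is the barrier, -34.7 kcal/mol the reaction energy. The saddle point has C5-C9 at 2.26 Å (bond order 0.26) and S4-C2 at 2.65 Å (bond order 0.31).

The 410 steps of its class, computed alike, have a median of 27% for how far the two forming bonds have come at the saddle point, and eight of ten lie between 22% and 32%; here it is 29% on the mean: this step lies inside that span. Halved at the median of their reaction energies, -33.6 kcal/mol, these steps show a median of 26% at the saddle points of the more downhill half and of 29% in the other half: in this class the bonds have come less far at the saddle points of the more downhill steps; this step is of the more downhill half. From class to class: of the 87 classes computed alike, the third whose median reaction energies are the most downhill (-107.9 kcal/mol to -31.5 kcal/mol) has its classes' saddle points at a median of 27%, the middle third 39%, the third at the uphill end (-9.5 kcal/mol to +39.7 kcal/mol) 51%; this step's class, at -33.6 kcal/mol, is of the first third; for related steps textbooks know this direction, the more downhill the earlier the saddle point, as the Hammond postulate. Eight of ten or more of the steps of this step's class keep within 5 points of its median; allow for as much on a next step of the class; less far the more downhill that next step is. For steps of this kind the more reliable ωB97M-V/def2-TZVP puts the reaction energy about 10 kcal/mol lower than B3LYP-D3(BJ)/def2-SVP does, which would make it about -45 kcal/mol for this step. At ωB97M-V/def2-TZVP the median reaction energy for this step's class would be about -44 kcal/mol in place of -33.6 kcal/mol.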